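What is the barrier of the step `C[Si](C)(C)CC[CH2:4][c:2]1[n:8][o:7][c:9](=O)[o:1]1>>C[Si](C)(C)CC[CH2:4][N:8]=[C:2]=[O:1].O=[C:9]=[O:7]`, and from which zero and at which level of theory is it counted?

C4-N8 forms, and C4-C2, N8-O7 and C9-O1 break. The reactant has a five-membered ring of C2, N8, O7, C9 and O1. C9 bears an exocyclic oxygen, and C2 bears a three-carbon chain through C4, with the trimethylsilyl group at the other end of that chain. The breaking of N8-O7 and C9-O1 opens the ring at two places and cuts it into two fragments. One fragment has N8, C2 and O1; the other has C9, O7 and the exocyclic oxygen. C4 leaves C2 and ends up on N8, in the same step. C2-O1 rises to a double bond, and so does O7-C9. The step drawn here, read from left to right, is a loss of carbon dioxide from a dioxazolone to an isocyanate (the Lossen type).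

These structures raise several questions. How high is the saddle point that joins them? From which minimum is that height counted? What becomes of the number when the geometries are kept and the level of theory is changed? And where does the step end in energy?

What follows is electronic energy at ωB97M-V/def2-TZVP on geometries from B3LYP-D3(BJ)/def2-SVP in the gas phase wherever nothing else is named, with each barrier counted from the reactant at its lowest located minimum. On that footing, the step has a 41.7 kcal/mol barrier in electronic energy above the reactant at its lowest located minimum at ωB97M-V/def2-TZVP//B3LYP-D3(BJ)/def2-SVP in the gas phase.

The reactant is a single molecule, so no second partner enters the count. Two zeros remain open to it: its lowest minimum, and the minimum at the reactant end of the path. From the second of these zeros, the step has a 42.0 kcal/mol barrier in electronic energy above the minimum at the reactant end of the path at ωB97M-V/def2-TZVP//B3LYP-D3(BJ)/def2-SVP in the gas phase.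

Now the level of theory, on unchanged structures. With the saddle point and the minima on both sides kept as optimised at B3LYP-D3(BJ)/def2-SVP, the barrier in electronic energy above the reactant at its lowest located minimum in the gas phase comes to 38.8 kcal/mol at B3LYP-D3(BJ)/def2-SVP, 34.5 kcal/mol at B3LYP-D3(BJ)/def2-TZVP, 46.1 kcal/mol at ωB97X-D/def2-SVP and 41.7 kcal/mol at ωB97M-V/def2-TZVP. Measured against the level of the geometries themselves, going from B3LYP-D3(BJ)/def2-SVP to B3LYP-D3(BJ)/def2-TZVP//B3LYP-D3(BJ)/def2-SVP, in electronic energy in the gas phase, lowers the barrier, counted from the reactant at its lowest located minimum, by 4.3 kcal/mol. On the same reference, going from B3LYP-D3(BJ)/def2-SVP to ωB97X-D/def2-SVP//B3LYP-D3(BJ)/def2-SVP, in electronic energy in the gas phase, raises the barrier, counted from the reactant at its lowest located minimum, by 7.2 kcal/mol.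

Where does the step lead? Its products are the isocyanate `C[Si](C)(C)CCCN=C=O` and carbon dioxide, `O=C=O`. The step ends with a reaction energy in electronic energy between the minima at the two ends of the path at B3LYP-D3(BJ)/def2-SVP in the gas phase that comes to -44.6 kcal/mol. The path closes with a reaction energy in electronic energy between the minima at the two ends of the path at ωB97M-V/def2-TZVP//B3LYP-D3(BJ)/def2-SVP in the gas phase that comes to -39.3 kcal/mol.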